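Question: how do `NC(=O)OO` and `NC(=O)O` join to give `NC(=O)O[C@](N)(O)OO`, in which sequence do the bonds change, and how high is the barrier?

Start from the structures as drawn. In `N[C:3](=O)[O:2]O` the carbon C3 carries an amino group, a doubly bonded oxygen and the peroxide oxygen O2, and O2 in turn carries a hydroxyl group. In `N[C:4](O)=[O:9]` the carbon C4 carries an amino group, a hydroxyl group and the doubly bonded oxygen O9. In the product `N[C@:4](O)([O:9][C:3](N)=O)[O:2]O` the atom O9 bridges C4 and C3, while O2 sits on C4 with its hydroxyl group still attached. Two bonds form, O2-C4 and C3-O9. One bond breaks, C3-O2. The bond C4-O9 drops to a single bond. The reacting atoms C3, O2, C4 and O9 form a ring of four atoms at the transition state.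

What would one expect from these structures alone? The forecaster reasoned that the amino and hydroxyl groups on C4 push electron density onto O9, so that O9 should act as the nucleophile toward C3. It thought that the amino group on C3 would make this carbon a reluctant target, although the peroxide oxygen should be a willing leaving group. The forecaster argued that the partial bonds of the small ring would overlap poorly, and it reasoned that a carbonyl double bond would be traded for a tetrahedral carbon with four heteroatom groups. The barrier was therefore expected to be high. The forecaster judged that the step should cost energy overall, so that the transition state would lie late. It pictured O9 reaching C3 at the outset and weakening the link to O2, with O2 expected to swing over to C4 only afterwards. From that sequence the forecaster inferred a single saddle point whose path would run in two stages.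

Now follow the path from the reactant end. Two conventions apply: barriers are counted from the complex of the two partners; unless something else is named they are given in electronic energy, in the gas phase, at B3LYP-D3(BJ)/def2-SVP, and the bond orders are of Wiberg's kind, in the IAO basis. The place to look on the way up is the contact between O9 and C3, set against the distance from O2 to C4: at 25% of the stretch of the path in which the bonds change the electronic energy at B3LYP-D3(BJ)/def2-SVP in the gas phase is 37.5 kcal/mol above the complex of the two partners, with O2-C4 at 2.31 Å (bond order 0.04), C3-O9 at 1.72 Å (0.41), C3-O2 at 1.55 Å (0.74). Where does the top come? The transition state comes at 50% of the stretch of the path in which the bonds change. The climb to it comes out as a barrier of 47.1 kcal/mol in electronic energy above the complex of the two partners at B3LYP-D3(BJ)/def2-SVP in the gas phase, and beside it stands a barrier of 50.7 kcal/mol in electronic energy above the complex of the two partners at ωB97M-V/def2-TZVP//B3LYP-D3(BJ)/def2-SVP in the gas phase. On the height, the blind forecast of 42.0 kcal/mol for the barrier in electronic energy above the complex of the two partners at B3LYP-D3(BJ)/def2-SVP in the gas phase was 5.1 kcal/mol too low. As to where the saddle point lies, the blind forecast that the transition state would be late does not hold: judged by how far the bond changes have come, the transition state is central.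

Next, look at the sequence in which the bonds change. C3-O9 is half changed at 32% of the stretch of the path in which the bonds change, and O2-C4 is half changed at 67% of that stretch. The blind forecast that C3-O9 would change before O2-C4 along the path holds: along the path C3-O9 changes before O2-C4. For the bond that breaks, along the path O2-C4 lags behind C3-O2. Regarding the form of the path, the blind forecast that the path would run in two stages does not hold: the path runs in one stage.

What remains is to see where O2 has settled at the product end of the stretch: at 100% of the stretch of the path in which the bonds change the electronic energy at B3LYP-D3(BJ)/def2-SVP in the gas phase is 24.2 kcal/mol above the complex of the two partners, with O2-C4 at 1.50 Å (bond order 0.81), C3-O9 at 1.37 Å (0.96), C3-O2 at 2.34 Å (0.03).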